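`c12[c:3]([N:8]3[CH2:11][C@H:1]([C:2]([CH3:7])=O)[NH:9][CH2:6][CH2:10]3)[n:4]c(-c3ccnc(NC4CCCCC4)c3)cc2cncc1`

The part that moves is the ring C1-C11-N8-C10-C6-N9.

`c12[c:3]([N:8]3[CH2:11][C@H:1]([C:2]([CH3:7])=O)[NH:9][CH2:6][CH2:10]3)[n:4]c(-c3ccnc(NC4CCCCC4)c3)cc2cncc1`

C1 carries an acetyl group through C2, N9 carries H9, and N8 holds a fused heteroaromatic group through C3. The step is a piperazine ring passing out of its chair. How much does that step cost? The neural network potential OrbMol v2 produced energies and structures. Before the figures, here is the forecast, made from the drawing alone.

The forecaster began with the torsions, reasoning that leaving the chair pushed several ring bonds towards eclipsing and that this cost set both the barrier and the end point. An all-carbon ring of the same size served as the yardstick. The forecaster then went below it, since the ring nitrogens carried fewer eclipsing partners than methylene groups and N8, flattened by the electron-poor ring system, had its torsions already softened. A little was added back, because the aryl group had to stay conjugated while C11 and C10 moved, with its peri hydrogen and N4 pressing on the methylene hydrogens. In the twist-boat some of that pressure was thought to ease, and the carbonyl oxygen of the acetyl group was allowed a weak contact with H9. Those gains put the end point a little under the all-carbon value.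

Now the calculation. The chair is the one in which C2 on C1 is equatorial and H9 on N9 is equatorial. A chair lies at the start and a twist-boat at the end, and the group joined through C2-C1 turns as well. The scale is gas-phase electronic energy, from the first minimum, unless said otherwise. This step has a barrier of 8.1 kcal/mol in electronic energy. The barrier rests on a single initial conformer. For the barrier in electronic energy the forecast stood at 8.7 kcal/mol, 0.6 kcal/mol too high. The second minimum sits 2.3 kcal/mol above the first in electronic energy. On end minus start in electronic energy the forecaster offered 4.6 kcal/mol, which is 2.3 kcal/mol too high. In free energy at 298 K the end lies at 2.0 kcal/mol against the start. The same climb carries a free energy barrier of 8.2 kcal/mol at 298 K (low modes after Grimme). The twist-boat sits behind a return barrier of 5.8 kcal/mol in electronic energy.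

Next, look at the ring nitrogens. The total of the bond angles around N9 reads 341° in the transition state, against about 330° in the chair and about 330° in the twist-boat. The potential aims to copy ωB97M-V in def2-TZVPD. The departure from flat about N8-C3 measures about 10° at the transition state. This is the first leg of a ring inversion; the way on to the other chair was not computed.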